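How high is the barrier for this azide and this alkene, and how much does the number depend on the level of theory?

Let us start with the two partners, before any energy comes in, and take them one at a time. The azide is `CC(C)(C)[N:4]=[N+:6]=[N-:3]`, and its end atom N4 carries a tert-butyl group, while N6 stands in the middle of the chain and N3 at the far end, with nothing further attached. The alkene is `C/[CH:5]=[CH:7]/CO`, where C5 carries a methyl group and C7 carries a hydroxymethyl group. Now put the two sides of the step next to each other: `CC(C)(C)[N:4]=[N+:6]=[N-:3].C/[CH:5]=[CH:7]/CO>>CC(C)(C)[N:4]1[N:6]=[N:3][C@@H:7](CO)[C@@H:5]1C`. As drawn, from left to right, this step is a 1,3-dipolar cycloaddition of an azide to an alkene. Two new bonds form, N4-C5 and N3-C7. C5-C7 drops to a single bond, and N4-N6 drops to a single bond. The product holds N4, N6, N3, C7 and C5 in one ring, with the tert-butyl group still on N4.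

The saddle point between these two sides has the reacting atoms in a ring of five atoms. It and the minima on both sides were optimised at B3LYP-D3(BJ)/def2-SVP, and every other level here is a single point on those geometries. That leaves two questions for you to keep in mind. How high is the barrier at each level? And how far does each number stand from the one at the level of the geometries?

What follows is electronic energy at B3LYP-D3(BJ)/def2-SVP in the gas phase, with each barrier counted from the separated molecules, wherever nothing else is named. The step faces a 12.9 kcal/mol barrier in electronic energy above the separated molecules at B3LYP-D3(BJ)/def2-SVP in the gas phase. Taking the other levels by their names, the same saddle point carries a 21.0 kcal/mol barrier in electronic energy above the separated molecules at B3LYP/def2-SVP//B3LYP-D3(BJ)/def2-SVP in the gas phase. The remaining level assigns it a 21.3 kcal/mol barrier in electronic energy above the separated molecules at ωB97X-D/def2-TZVP//B3LYP-D3(BJ)/def2-SVP in the gas phase.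

Now the two ends of the step, in the same order of levels. The calculation arrives at a reaction energy that comes to -30.0 kcal/mol in electronic energy between the separate, relaxed molecules of the two sides at B3LYP-D3(BJ)/def2-SVP in the gas phase. The next level yields a reaction energy that comes to -20.5 kcal/mol in electronic energy between the separate, relaxed molecules of the two sides at B3LYP/def2-SVP//B3LYP-D3(BJ)/def2-SVP in the gas phase. The remaining level yields a reaction energy that comes to -30.3 kcal/mol in electronic energy between the separate, relaxed molecules of the two sides at ωB97X-D/def2-TZVP//B3LYP-D3(BJ)/def2-SVP in the gas phase.

That brings us back to your second question, the distance between the barriers. With B3LYP-D3(BJ)/def2-SVP as the reference, B3LYP/def2-SVP//B3LYP-D3(BJ)/def2-SVP gives a barrier, counted from the separated molecules, that is 8.1 kcal/mol higher, in electronic energy in the gas phase. And with B3LYP-D3(BJ)/def2-SVP as the reference, ωB97X-D/def2-TZVP//B3LYP-D3(BJ)/def2-SVP gives a barrier, counted from the separated molecules, that is 8.4 kcal/mol higher, in electronic energy in the gas phase.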